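What could the forecaster see, and what not? It saw the drawn structures, the list of bonds that change, and the question asked. It saw no length, no bond order and no energy. The reaction as drawn is `O=[N+]([O-])/[CH:3]=[CH:4]/[CH:9]=[CH2:5].CNC(=O)[CH:8]=[CH2:1]>>CNC(=O)[C@@H:8]1[CH2:5][CH:9]=[CH:4][C@@H:3]([N+](=O)[O-])[CH2:1]1`, and partner A is `[CH2:5]=[CH:9]/[CH:4]=[CH:3]/[N+](=O)[O-]`, which bears C3, C4, C5 and C9, and partner B is `[CH2:1]=[CH:8]C(=O)NC`, which bears C1 and C8. Reading the labels gives the outline. The four carbons C3, C4, C9 and C5 make up a chain with the nitro group on C3. The alkene C8-C1 carries the methylamide group on C8. Two bonds form, C5-C8 and C3-C1, and a ring of six carbons results, with the nitro group and the amide group on ring carbons that have C1 between them.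

From there the forecaster reasoned as follows. It thought that both partners carry groups that pull electron density, so that neither would be a good donor, and a mismatched pair of this sort should face a raised barrier. The forecaster argued that the nitro group would polarise the chain and make C3 electrophilic, while C1 was thought to be the most nucleophilic carbon of the alkene, but both premises are mistaken: the chain's electrophilic end is C5, and C1, β to the amide carbonyl, is the alkene's electrophilic end. On the forecaster's premises, the contact between C3 and C1 should be the tighter of the two at the saddle point, and the contact between C5 and C8 was expected to be the looser. The forecaster judged that the ring closure would release energy without being very strongly driven, and that bond formation would be moderately advanced. To the forecaster the saddle point should therefore be central.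

What has to be known first? The geometry of the saddle point. There the six reacting atoms form a ring of six atoms, in the exo shape, with the amide carbonyl group s-cis to the alkene C8-C1, and the path has a single stage. How long is the bond at the nitro-bearing carbon? The optimised structure has C3-C1 at 2.16 Å at the transition state. The forecast of 2.15 Å for C3-C1 came out 0.01 Å too short, which counts as a hit. And the other contact? The same structure shows C5-C8 at 2.34 Å. For this second distance, the forecast of 2.45 Å for C5-C8 came out 0.11 Å too long, which counts as a hit. At the far end both are ordinary single bonds, with C5-C8 at 1.54 Å at the product end of the path and C3-C1 at 1.52 Å.

A length alone does not tell how much bonding there is, and a measure has to be fixed for that: bond orders are Wiberg bond orders in the IAO basis and charges are IAO charges, at B3LYP-D3(BJ)/def2-SVP. By that measure C3-C1 has made 37% of its change in bond order at the transition state, and C5-C8 has made 31% of its change in bond order. The bonds of the old framework can be asked the same thing. Within partner A the calculation finds a C4-C3 bond order of 1.43, a C5-C9 bond order of 1.53 and a C9-C4 bond order of 1.38. In partner B the alkene has a C8-C1 bond order of 1.50. One figure covers both new bonds: on average the two forming bonds stand at 34% of their change in bond order. On where the saddle point lies along the way, the blind forecast that the transition state would be central does not hold: the transition state is early.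

Does charge pass from one molecule to the other? The computed fragments carry a net charge of -0.01 e on partner A at the transition state and a net charge of 0.01 e on partner B at the transition state. Which frontier orbitals lie closest? Here the gap from the HOMO of partner A to the LUMO of partner B at B3LYP-D3(BJ)/def2-SVP, 6.6 eV, is larger than the gap from the HOMO of partner B to the LUMO of partner A at B3LYP-D3(BJ)/def2-SVP, 4.0 eV.

Only now the energies, and a convention must come before them: energies are given in electronic energy at ωB97M-V/def2-TZVP//B3LYP-D3(BJ)/def2-SVP in the gas phase, unless something else is named, and a barrier is counted from the separated molecules. How much does the ring closure release? Between the two sides lies a -49.9 kcal/mol reaction energy in electronic energy between the separate, relaxed molecules of the two sides at ωB97M-V/def2-TZVP//B3LYP-D3(BJ)/def2-SVP in the gas phase. How much does the height depend on the functional? One answer is a barrier in electronic energy above the separated molecules at B3LYP-D3(BJ)/def2-SVP in the gas phase that comes to 9.8 kcal/mol. Another is a barrier in electronic energy above the separated molecules at ωB97X-D/6-311+G(d,p)//B3LYP-D3(BJ)/def2-SVP in the gas phase that comes to 16.2 kcal/mol. What does a continuum do? In the calculation, going from the gas phase to the SMD (solvation model based on density) continuum model of acetonitrile at B3LYP-D3(BJ)/def2-SVP, in electronic energy, raises the barrier, counted from the separated molecules, by 1.4 kcal/mol. And the height by the convention named above? The saddle point stands at a barrier in electronic energy above the separated molecules at ωB97M-V/def2-TZVP//B3LYP-D3(BJ)/def2-SVP in the gas phase that comes to 16.3 kcal/mol. The blind forecast of 24.0 kcal/mol for the barrier in electronic energy above the separated molecules at ωB97M-V/def2-TZVP//B3LYP-D3(BJ)/def2-SVP in the gas phase came out 7.7 kcal/mol too high.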